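I begin with what the forecaster had. It could see the structures, the bonds that change, the level and the medium. It could see no number of the calculation. I keep that order: its reasoning, then the numbers.

The step as drawn is `O=c1o[cH:9][cH:6][cH:2][cH:7]1.N#CC[CH:3]=[CH2:5]>>N#CC[C@H:3]1[C@@H:7]2C(=O)O[C@@H:9]([CH:6]=[CH:2]2)[CH2:5]1`. The step drawn here, read from left to right, is a Diels-Alder reaction of a 2-pyrone with an alkene. Partner A is `O=c1[cH:7][cH:2][cH:6][cH:9]o1`, which bears C2, C6, C7 and C9, and partner B is `[CH2:5]=[CH:3]CC#N`, which bears C3 and C5.

I read the drawing. Partner A is a six-membered ring with one ring oxygen and a carbonyl group beside it. C7 is bonded to the carbonyl carbon. C9 is bonded to the ring oxygen. Partner B ends in a methylene carbon, C5. Its other alkene carbon, C3, bears the cyanomethyl group. Two bonds form, C7-C3 and C9-C5. C2-C6 rises to a double bond. C7-C2, C6-C9 and C3-C5 drop to single bonds.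

Now the forecast. The forecaster reasoned that the pyrone ring would be a reluctant diene, with some delocalization to give up at the transition state. It judged the alkene to be unactivated, with only a mild inductive pull from the cyano group one saturated carbon away. It concluded that neither partner would be strongly polarized toward the other. The barrier was expected to stand above that of an activated pair.

The forecaster argued that the two forming bonds would differ in length. It expected C7-C3 to be the longer one, with C9-C5 to the terminal carbon the shorter. It reasoned that the cyanomethyl group on C3 and its weak inductive pull would hold that bond back. It assumed a reaction roughly thermoneutral to mildly exothermic, and it expected the transition state near the middle of the path.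

Now the saddle point itself. The calculation locates one with a single imaginary frequency of 525i cm-1. Along the path the bonds change in one stage.

I start with C7-C3. The optimised structure has C7-C3 at 2.28 Å at the transition state. The forecast of 2.32 Å for C7-C3 turned out 0.04 Å too long, which counts as a hit.

Next comes C9-C5 at 2.11 Å. The forecast of 2.16 Å for C9-C5 turned out 0.05 Å too long, which counts as a hit.

For scale, the path ends with C7-C3 at 1.57 Å at the product end of the path and C9-C5 at 1.54 Å. Now the motion across the saddle. Of the stretching of the two forming bonds in the imaginary mode, C7-C3 makes up 44%.

I need a yardstick for the bonds. By bond order is meant the Wiberg bond order in the IAO basis, by charge the IAO charge, at B3LYP-D3(BJ)/def2-SVP. The saddle point has a C7-C3 bond order of 0.35 at the transition state and a C9-C5 bond order of 0.43. The ring of partner A shows a C2-C6 bond order of 1.49, a C7-C2 bond order of 1.37 and a C6-C9 bond order of 1.33. Partner B shows a C3-C5 bond order of 1.47.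

How far have the two new bonds come? C7-C3 stands at 37% of its change in bond order, and C9-C5 stands at 44% of its change in bond order. The two forming bonds have made 41% of their change in bond order on average. The blind forecast that the transition state would be central holds: this is a central transition state.

Energies are next. Here the level is B3LYP-D3(BJ)/def2-TZVP//B3LYP-D3(BJ)/def2-SVP in the gas phase, energies are told in electronic energy and a barrier is measured from the complex of the two partners, save where something else is named. I take the frontier orbitals of the two partners. The gap from the HOMO of partner A to the LUMO of partner B at B3LYP-D3(BJ)/def2-SVP, 6.5 eV, is larger than the gap from the HOMO of partner B to the LUMO of partner A at B3LYP-D3(BJ)/def2-SVP, 5.8 eV.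

Then the price of reaching the saddle point. The electronic distortion energy of partner A at B3LYP-D3(BJ)/def2-SVP in the gas phase, 22.6 kcal/mol, is larger than that of partner B, 12.9 kcal/mol. Against this price stands an electronic interaction energy of -19.7 kcal/mol between the two distorted partners at the transition state at B3LYP-D3(BJ)/def2-SVP in the gas phase.

One question remains: how high is the climb? The barrier in electronic energy above the complex of the two partners in the gas phase, always with the saddle point and the minima on both sides as optimised at B3LYP-D3(BJ)/def2-SVP, comes to 24.5 kcal/mol at B3LYP-D3(BJ)/def2-SVP, 24.0 kcal/mol at B3LYP-D3(BJ)/6-31G(d), 26.5 kcal/mol at M06-2X/def2-TZVP, 27.1 kcal/mol at ωB97M-V/def2-TZVP and 26.6 kcal/mol at B3LYP-D3(BJ)/def2-TZVP. The blind forecast of 26.0 kcal/mol for the barrier in electronic energy above the complex of the two partners at B3LYP-D3(BJ)/def2-TZVP//B3LYP-D3(BJ)/def2-SVP in the gas phase turned out 0.6 kcal/mol too low, which counts as a hit.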